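I begin with the bonds in `C(=O)([C@@]12C[C@H]3[C@@H](CC[C@H]3C)[C@@]3(C=O)C[C@@H]1C=C([C:2]23)C(C)C)OC1CCCCC1.[CH:1](=[CH2:6])C#N>>[C@H]12[C@@H](CC[C@H]2[C@]2(C[C@H]3[C@]([C@:2]2([CH2:6][CH:1]C#N)C(C(C)C)=C3)(C1)C(OC1CCCCC1)=O)C=O)C`: C2-C6 forms, and C6-C1 drops to a single bond. No bond breaks as drawn. The drawing shows an addition of a carbon radical to an alkene that bears an acceptor group. Now the neighbours. C2 is the radical carbon and bears no hydrogen. It is joined to three ring carbons: one is an alkene carbon with the isopropyl group, one holds the formyl group, and one holds the cyclohexyl ester. C6 is the methylene end of the acrylonitrile. C1 bears the cyano group and one hydrogen. The drawing settles which alkene carbon takes the new bond: it is C6. In the product, C1 is the radical carbon. I write down my questions. How far apart are C2 and C6 in the transition structure? Is C6-C1 there nearer to its length in the reactant or to its length in the product? I take the new bond now. The optimised transition state has C2-C6 measuring 2.37 Å at the saddle point. Beside it I set a C2-C6 distance of 1.55 Å at the end of the path. For the alkene bond I line up three pictures: a C6-C1 distance of 1.33 Å at the path's reactant end, a C6-C1 distance of 1.35 Å in the transition structure and a C6-C1 distance of 1.49 Å in the path's last minimum. Now the energies, and a note on terms: counting starts at the two partners' complex, with gas-phase free energy (298 K and 1 atm, low modes after Grimme). Both energies and geometries were computed with OrbMol v2, which is a neural network potential. How high is the climb to the transition state? The computation shows a 5.2 kcal/mol barrier. And how do the two sides of the step compare? For the step as drawn, I record a -28.3 kcal/mol reaction energy, from start to end of the path. The barrier counts from one arrangement and conformer of the partners, and a lower one is not ruled out. The potential aims to copy ωB97M-V in def2-TZVPD.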